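In `FC(F)(F)[C:1]([CH:9]=[CH2:7])=[CH2:8]` the trifluoromethyl group sits on C1, an inner carbon of the four-carbon chain C8, C1, C9, C7, and both ends of that chain, C8 and C7, are unsubstituted methylene carbons. In `CN(C)C(=O)[CH:4]=[CH2:3]` the dimethylamide group sits on C4, and its neighbour C3 is again a plain methylene end. The product `CN(C)C(=O)[C@H:4]1[CH2:7][CH:9]=[C:1](C(F)(F)F)[CH2:8][CH2:3]1` is a six-membered carbocycle that carries the trifluoromethyl group on a ring double bond and the dimethylamide group on a saturated ring carbon. Reading the two sides against each other names every change. C7-C4 forms and C8-C3 forms, so each end of the four-carbon chain is joined to one carbon of the other molecule. C7-C9 drops to a single bond, C1-C8 drops to a single bond, and C4-C3 drops to a single bond, while C9-C1 rises to a double bond. The substituted carbon C4 bonds to C7, the chain end that is separated from the trifluoromethyl-bearing C1 by C9, and C3 bonds to C8, the direct neighbour of C1. At the saddle point the reacting atoms form a ring of six atoms, the chain is s-cis, and the approach is exo.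

The saddle point and the minima on both sides were optimised at B3LYP-D3(BJ)/def2-SVP, and all other levels were applied as single points to those structures. How high is the barrier at the level of the geometries, and what does each of the other levels give for it? How far does the reaction energy differ among them? A convention comes before the energies: unless something else is named, an energy here is an electronic energy at B3LYP-D3(BJ)/def2-SVP in the gas phase, and a barrier is counted from the separated molecules. The optimisation level itself yields a 6.7 kcal/mol barrier in electronic energy above the separated molecules at B3LYP-D3(BJ)/def2-SVP in the gas phase, and beside it stands a reaction energy in electronic energy between the separate, relaxed molecules of the two sides at B3LYP-D3(BJ)/def2-SVP in the gas phase that comes to -51.1 kcal/mol. What part of this barrier belongs to the dispersion term? With the term left out, the result is a 16.2 kcal/mol barrier in electronic energy above the separated molecules at B3LYP/def2-SVP//B3LYP-D3(BJ)/def2-SVP in the gas phase; at B3LYP-D3(BJ)/def2-SVP, in electronic energy, the D3(BJ) dispersion term lowers the barrier, counted from the separated molecules, by 9.5 kcal/mol. The next level keeps the dispersion term and exchanges the basis set, which leads to a 10.6 kcal/mol barrier in electronic energy above the separated molecules at B3LYP-D3(BJ)/def2-TZVP//B3LYP-D3(BJ)/def2-SVP in the gas phase. As a shift, set against B3LYP-D3(BJ)/def2-SVP, B3LYP-D3(BJ)/def2-TZVP//B3LYP-D3(BJ)/def2-SVP raises the barrier, counted from the separated molecules, by 3.8 kcal/mol, both in electronic energy in the gas phase. The accompanying value for the whole step is a reaction energy in electronic energy between the separate, relaxed molecules of the two sides at B3LYP-D3(BJ)/def2-TZVP//B3LYP-D3(BJ)/def2-SVP in the gas phase that comes to -43.6 kcal/mol. Turning to another level, the single points give a 10.7 kcal/mol barrier in electronic energy above the separated molecules at ωB97X-D/def2-SVP//B3LYP-D3(BJ)/def2-SVP in the gas phase; set against B3LYP-D3(BJ)/def2-SVP, ωB97X-D/def2-SVP//B3LYP-D3(BJ)/def2-SVP raises the barrier, counted from the separated molecules, by 3.9 kcal/mol, both in electronic energy in the gas phase. A further level provides a 12.9 kcal/mol barrier in electronic energy above the separated molecules at M06-2X/def2-TZVP//B3LYP-D3(BJ)/def2-SVP in the gas phase, and set against B3LYP-D3(BJ)/def2-SVP, M06-2X/def2-TZVP//B3LYP-D3(BJ)/def2-SVP raises the barrier, counted from the separated molecules, by 6.1 kcal/mol, both in electronic energy in the gas phase. The remaining level furnishes a 13.6 kcal/mol barrier in electronic energy above the separated molecules at ωB97M-V/def2-TZVP//B3LYP-D3(BJ)/def2-SVP in the gas phase, and set against B3LYP-D3(BJ)/def2-SVP, ωB97M-V/def2-TZVP//B3LYP-D3(BJ)/def2-SVP raises the barrier, counted from the separated molecules, by 6.9 kcal/mol, both in electronic energy in the gas phase.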